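Notes to self on this one. The forecaster could see the structures, the bonds that change, the level and the medium, and it saw no number from the calculation. The step as drawn: `OC[C:7](/[CH:6]=[CH:8]/COC[CH:2]=[CH2:9])=[CH2:3]>>OC[C:7]1=[CH:6][C@H:8]2COC[C@H:2]2[CH2:9][CH2:3]1`.

The step drawn here, read from left to right, is an intramolecular Diels-Alder reaction.

Reading the drawing: C3, C7, C6 and C8 make up the conjugated diene, and the hydroxymethyl group sits on C7. The terminal alkene is C2-C9. C8 and C2 are linked by a tether of two methylene groups and the ether oxygen. Two bonds form, C8-C2 and C3-C9. C6-C7 rises to a double bond, while C8-C6, C7-C3 and C2-C9 each drop to a single bond. The product has a six-membered carbocycle fused to a five-membered ring that holds the oxygen. The shape of the transition state on this path is cis.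

The forecaster judged the hydroxymethyl group to be a weak donor. It also judged the plain allyl ether to have no activating acceptor. The forecaster concluded that the electronic demand would be nearly neutral. It reasoned that the barrier should resemble that of an unactivated diene adding to a simple alkene. Tethering was expected to lower that barrier somewhat through entropy. Bending the short tether was expected to raise it slightly.

For the lengths, the forecaster reasoned that the short tether would pull C8-C2 together. C3-C9, between the two terminal carbons, was expected to be noticeably longer. The forecaster assumed no extreme asynchrony, since it judged the electronics nearly neutral. The forecaster expected a central transition state, with both bonds distant from their final lengths and the pi systems already strongly perturbed.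

Now the calculation. The level is ωB97X-D/def2-TZVP//B3LYP-D3(BJ)/def2-SVP in the gas phase, the energies are given in electronic energy with zero-point energy and a barrier is counted from the minimum at the reactant end of the path, unless something else is named. The saddle point has a single imaginary frequency of 481i cm-1, and the path runs in one stage. To get across, the reactant faces a barrier that comes to 24.4 kcal/mol in electronic energy with zero-point energy above the minimum at the reactant end of the path at ωB97X-D/def2-TZVP//B3LYP-D3(BJ)/def2-SVP in the gas phase. The blind forecast of 24.5 kcal/mol for the barrier in electronic energy with zero-point energy above the minimum at the reactant end of the path at ωB97X-D/def2-TZVP//B3LYP-D3(BJ)/def2-SVP in the gas phase turned out 0.1 kcal/mol too high, which counts as a hit. The step ends with a -40.0 kcal/mol reaction energy in electronic energy with zero-point energy between the minima at the two ends of the path at ωB97X-D/def2-TZVP//B3LYP-D3(BJ)/def2-SVP in the gas phase.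

Back to the geometry of the saddle point, starting with the bond inside the tether. The optimised structure shows C8-C2 measuring 2.31 Å at the transition state, next to C8-C2 measuring 1.54 Å at the product end of the path. The blind forecast of 2.15 Å for C8-C2 at the transition state turned out 0.16 Å too short. Over at the two terminal carbons, the computed structure carries C3-C9 measuring 2.20 Å, beside C3-C9 measuring 1.53 Å at the product end of the path. The blind forecast of 2.45 Å for C3-C9 at the transition state turned out 0.25 Å too long. Side by side, C8-C2 at the transition state, 2.31 Å, is longer than C3-C9, 2.20 Å.

How far have the bonds come? For this question, the charges are IAO charges and the bond orders are of Wiberg's kind, in the IAO basis, at B3LYP-D3(BJ)/def2-SVP. The three bonds drawn double in the reactant stand at a bond order of 1.52 for C8-C6 at the transition state, a bond order of 1.47 for C7-C3 and a bond order of 1.54 for C2-C9. The diene's inner bond carries a bond order of 1.34 for C6-C7. The two new bonds show a bond order of 0.30 for C8-C2 and a bond order of 0.39 for C3-C9.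

On the charges, the terminal carbon of the diene goes from -0.31 e on C3 at the reactant end of the path to -0.25 e on C3 at the transition state. Its partner at the alkene end goes from -0.28 e on C9 at the reactant end of the path to -0.27 e on C9 at the transition state.

The motion across the saddle point is worth noting too. C8-C2 makes up 39% of the stretching of the two forming bonds in the imaginary mode, and C3-C9 makes up 61% of the stretching of the two forming bonds in the imaginary mode. As for progress, C8-C2 has made 30% of its change in bond order at the transition state, and C3-C9 has made 38% of its change in bond order. The two forming bonds have made 34% of their change in bond order on average. The blind forecast that the transition state would be central does not hold: this is an early transition state.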